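`CS[C:1](=[S:2])[O:3][C@@H:7](C#N)[CH2:9]C(F)(F)F`

Start with what sits on the reacting atoms, and keep your pencil on the drawing. C1 carries a methylthio group, a double bond to S2 and a single bond to O3. O3 is joined to C7, and C7 bears the cyano group and one hydrogen. Next to it stands C9, which bears the trifluoromethyl group and H9. Here is the whole step as drawn: `CS[C:1](=[S:2])[O:3][C@@H:7](C#N)[CH2:9]C(F)(F)F>>CS[C:1]([SH:2])=[O:3].N#C/[CH:7]=[CH:9]/C(F)(F)F`. The step drawn here, read from left to right, is a Chugaev elimination.

What has to change? You can read that off both sides. H9-S2 forms, while H9-C9 and C7-O3 break. C9-C7 rises to a double bond, O3-C1 rises to a double bond, and C1-S2 drops to a single bond. At the saddle point the reacting atoms form a ring of six atoms.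

Where do the structures come from? The saddle point and the minima on both sides were optimised at B3LYP-D3(BJ)/def2-SVP in the gas phase, and every other level you meet today is a single point on those geometries. So you have two questions to keep in mind. How high is this barrier? And how far does its number differ from one level to the next?

We need a convention before any energy appears: unless something else is named, an energy here is an electronic energy at B3LYP-D3(BJ)/def2-SVP in the gas phase and a barrier is counted from the reactant at its lowest located minimum.

Take the shifts now, and begin with the dispersion term. Here, at B3LYP-D3(BJ)/def2-SVP, in electronic energy, the D3(BJ) dispersion term moves the barrier, counted from the reactant at its lowest located minimum, by 0.5 kcal/mol: the two values count as about the same. What about the remaining level? For that one, with B3LYP-D3(BJ)/def2-SVP as the reference, ωB97X-D/def2-SVP//B3LYP-D3(BJ)/def2-SVP gives a barrier, counted from the reactant at its lowest located minimum, that is 7.2 kcal/mol higher, in electronic energy in the gas phase.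

Now you are ready for the barriers themselves, in the same order of levels. One set of structures, the saddle point and the minima on both sides as optimised at B3LYP-D3(BJ)/def2-SVP, gives a barrier in electronic energy above the reactant at its lowest located minimum in the gas phase of 37.0 kcal/mol at B3LYP-D3(BJ)/def2-SVP, 37.5 kcal/mol at B3LYP/def2-SVP and 44.2 kcal/mol at ωB97X-D/def2-SVP.

Turn now to the two ends of the step, and ask the same thing of them. How do the products stand against the reactant? Your first entry is a reaction energy that comes to 11.6 kcal/mol in electronic energy between the separate, relaxed molecules of the two sides at B3LYP-D3(BJ)/def2-SVP in the gas phase. Write beside it a reaction energy that comes to 4.6 kcal/mol in electronic energy between the separate, relaxed molecules of the two sides at B3LYP/def2-SVP//B3LYP-D3(BJ)/def2-SVP in the gas phase. Your third entry is a reaction energy that comes to 12.8 kcal/mol in electronic energy between the separate, relaxed molecules of the two sides at ωB97X-D/def2-SVP//B3LYP-D3(BJ)/def2-SVP in the gas phase.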